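`c1cc([C:2]([CH:1]=[C:9]=[O:4])=[O:7])ccn1.[CH:5]#[CH:6]`

The bonds to be made are O7-C5 and C9-C6, and the reaction as drawn is `c1cc([C:2]([CH:1]=[C:9]=[O:4])=[O:7])ccn1.[CH:5]#[CH:6]>>c1cc(-[c:2]2[cH:1][c:9](=[O:4])[cH:6][cH:5][o:7]2)ccn1`. The step drawn here, read from left to right, is a [4+2] cycloaddition of an alpha-oxoketene with an alkyne to a 4H-pyran-4-one. The oxoketene `[O:4]=[C:9]=[CH:1][C:2](=[O:7])c1ccncc1` has C2 as a ketone carbon, double-bonded to O7, and C1, which carries one hydrogen, links C2 to the ketene carbon C9, which holds O4 by a double bond. C2 also carries a pyridine ring, bonded through the ring carbon opposite the ring nitrogen. The alkyne is ethyne, `[CH:5]#[CH:6]`, with one hydrogen on each of C5 and C6. In the product `[O:4]=[c:9]1[cH:6][cH:5][o:7][c:2](-c2ccncc2)[cH:1]1`, O7 is joined to C5 and C9 to C6, and the atoms O7, C2, C1, C9, C6 and C5 make up a six-membered ring. O7-C2 drops to a single bond. C2-C1 rises to a double bond. C1-C9 drops to a single bond. The triple bond C5-C6 of ethyne is drawn as a double bond in the product. C9 bears no hydrogen in the product and is a carbonyl carbon with O4 as its oxygen. The geometries are those optimised in the gas phase, and a solvent model enters by single-point energies on them; each barrier stands above the separated molecules; barriers are told in electronic energy, at B3LYP-D3(BJ)/def2-SVP. For this step the calculation gives a barrier of 14.3 kcal/mol in the gas phase and of 16.0 kcal/mol in a conductor-like polarizable continuum model of toluene, and the shift is +1.7 kcal/mol. In the class as counted, 277 steps, a median shift of +1.4 kcal/mol is found, and a span of +0.8 kcal/mol to +1.8 kcal/mol for eight of ten; this step is one of the counted; it lies within that span. Should a further step of the class come up, the estimate of the barrier in the conductor-like model of toluene is the value in the gas phase plus 1.4 kcal/mol; the margin that goes with the estimate is 0.6 kcal/mol, the span's greatest distance from the median; the margin is as wide as the shift scatters in the class and says nothing of a model's accuracy. Carried out on this step, the rule gives 14.3 kcal/mol plus 1.4 kcal/mol, that is 15.7 kcal/mol; in the conductor-like model of toluene the calculation finds 16.0 kcal/mol; the gap, 0.3 kcal/mol, lies inside the margin; with nothing added the gap would be 1.7 kcal/mol. On the same geometries the more reliable ωB97M-V/def2-TZVP gives this step a gas-phase barrier of 22.3 kcal/mol.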